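Let us put the step on the board: `COC(=O)[C:9]1=[C:7](c2ccccc2)[O:2][C:8](=[O:3])[C:4]1=[O:10]>>COC(=O)[C:9]([C:7](c1ccccc1)=[O:2])=[C:4]=[O:10].[C-:8]#[O+:3]`. The forecaster pictured C8 leaving with its own oxygen O3 while the rest of the ring would open up.

The step drawn here, read from left to right, is a loss of carbon monoxide from a furan-2,3-dione to an alpha-oxoketene.

Let us read the ring as drawn. Five atoms close it: O2, C7, C9, C4 and C8. C8 carries O3 as a carbonyl oxygen, and C4 carries O10 in the same way. The phenyl group stands on C7, the methyl ester group stands on C9, and these two carbons share the ring double bond. On the right-hand side, `COC(=O)[C:9](=[C:4]=[O:10])[C:7](=[O:2])c1ccccc1` stands beside `[C-:8]#[O+:3]`. Two bonds break as drawn, O2-C8 and C8-C4. O2-C7 rises to a double bond, C4-C9 rises to a double bond, C8-O3 rises to a triple bond, and C9-C7 drops to a single bond.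

The forecaster reasoned that two bonds would have to stretch in one concerted motion. It argued that this would be the price of the step, set against a comfortable product side. The forecaster inferred a definite figure for the barrier from that balance. The forecaster reasoned that O2-C8 would be the weaker and more polar of the two bonds. It thought that a lone pair on O2 pushing toward C7 would aid the stretch. The forecaster expected C8-C4 between the two carbonyl carbons to lag somewhat at the saddle point. It guessed a length for each of the two. The forecaster reasoned that both bonds would be well stretched while the ketene would not yet be formed. It assumed that the leaving fragment would still be bound. The forecaster concluded that the transition state should sit in the middle of the path.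

Now we go to the calculation, and we start with the height of the climb. A word on what we count: energies are given in electronic energy at ωB97M-V/def2-TZVP//B3LYP-D3(BJ)/def2-SVP in the gas phase, unless something else is named, and a barrier is counted from the minimum at the reactant end of the path. The saddle point we are after carries a single imaginary frequency of 248i cm-1. Keeping the structures of the saddle point and of the minima on both sides as B3LYP-D3(BJ)/def2-SVP gave them, the barrier in electronic energy above the minimum at the reactant end of the path in the gas phase is 31.2 kcal/mol at B3LYP-D3(BJ)/def2-SVP, 30.4 kcal/mol at B3LYP/6-31G(d), 26.8 kcal/mol at B3LYP-D3(BJ)/def2-TZVP, 28.1 kcal/mol at M06-2X/6-311+G(d,p) and 28.3 kcal/mol at ωB97M-V/def2-TZVP. The blind forecast of 31.0 kcal/mol for the barrier in electronic energy above the minimum at the reactant end of the path at ωB97M-V/def2-TZVP//B3LYP-D3(BJ)/def2-SVP in the gas phase came out 2.7 kcal/mol too high. For the step as a whole, the calculation has a reaction energy in electronic energy between the minima at the two ends of the path at ωB97M-V/def2-TZVP//B3LYP-D3(BJ)/def2-SVP in the gas phase that comes to 10.1 kcal/mol.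

Next we draw the geometry on the board. The optimised structure of the ring has an O2-C8 distance of 1.39 Å at the reactant end of the path and a C8-C4 distance of 1.55 Å. At the saddle point we write down an O2-C8 distance of 2.07 Å at the transition state. The forecast of 1.90 Å for O2-C8 came out 0.17 Å too short. Beside it goes a C8-C4 distance of 2.09 Å. The forecast of 1.75 Å for C8-C4 came out 0.34 Å too short.

Looking at the motion along the path at that point, O2-C8 makes up 37% of the stretching of the two breaking bonds in the imaginary mode, and C8-C4 makes up 63% of the stretching of the two breaking bonds in the imaginary mode.

How far have the bonds come? We need one convention here: bond orders are Wiberg bond orders in the IAO basis and charges are IAO charges, at B3LYP-D3(BJ)/def2-SVP. For the two bonds that break, the saddle point has O2-C8 with a bond order of 0.24 at the transition state and C8-C4 with a bond order of 0.35. Next to them on the board we put O2-C7 with a bond order of 1.61, C4-C9 with a bond order of 1.38 and C9-C7 with a bond order of 1.12. The departing carbonyl group appears as C8-O3 with a bond order of 2.40. We can now turn those figures into progress: O2-C8 has covered 76% of the way to its product bond order, and C8-C4 has covered 60% of the way to its product bond order. Across the pair, the two breaking bonds have made 68% of their change in bond order on average. The blind forecast that the transition state would be central does not hold: the saddle point is late.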